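`FC(F)(F)c1ccc([N:9]=[N+:2]=[N-:8])cc1.N#C[CH:1]=[CH2:4]`

Notes to self on the azide plus acrylonitrile cycloaddition. The ring in which the bonds change has five atoms: N9, N2 and N8 from the azide, C1 and C4 from the alkene. Written out, the reaction is `FC(F)(F)c1ccc([N:9]=[N+:2]=[N-:8])cc1.N#C[CH:1]=[CH2:4]>>N#C[C@@H:1]1[N:9](c2ccc(C(F)(F)F)cc2)[N:2]=[N:8][CH2:4]1`.

The azide partner is `FC(F)(F)c1ccc([N:9]=[N+:2]=[N-:8])cc1`. N9 is the nitrogen attached to the aryl ring, which carries a trifluoromethyl group at the para position. N2 is the middle nitrogen with the formal positive charge, and N8 is the terminal nitrogen with the formal negative charge. The alkene partner is `N#C[CH:1]=[CH2:4]`. C1 bears the cyano group, and C4 is the methylene end.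

The product is `N#C[C@@H:1]1[N:9](c2ccc(C(F)(F)F)cc2)[N:2]=[N:8][CH2:4]1`, a five-membered ring. Two bonds form: N9-C1 is a new bond, joining the aryl-bearing nitrogen to the cyano-bearing carbon, and N8-C4 is a new bond, joining the terminal nitrogen to the methylene carbon. N9-N2 drops to a single bond, and C1-C4 drops to a single bond as well. The formal charges on N2 and N8 are gone in the product as drawn.

Questions to carry along the path. How long are the two forming bonds near the start of the stretch in which the bonds change, and what is the energy there? Where on that stretch does the transition state lie? How high is the barrier? Does the path show one stage or two? At what point of the stretch does each new bond reach the midpoint of its change?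

Conventions for everything below: the level is B3LYP-D3(BJ)/def2-SVP in the gas phase and the energies are given in electronic energy, unless something else is named; a barrier is counted from the complex of the two partners. Also, bond orders are Wiberg bond orders in the IAO basis.

Start at the reactant end, watching the two nitrogen-carbon gaps. The calculation finds that at 3% of the stretch of the path in which the bonds change the electronic energy at B3LYP-D3(BJ)/def2-SVP in the gas phase is 7.7 kcal/mol above the complex of the two partners, with N9-C1 at 2.57 Å (bond order 0.05), N8-C4 at 2.55 Å (0.06).

Next thing to look at is the top of the profile, again through those two gaps and their bond orders. There, at 47% of that stretch the energy is 18.8 kcal/mol, with N9-C1 at 2.19 Å (bond order 0.30), N8-C4 at 1.99 Å (0.46). As for the location, the transition state lies at 47% of the stretch of the path in which the bonds change, and judged by how far the bond changes have come, the transition state is early.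

On the shape of the profile, the path runs in one stage.

Now the midpoint of each new bond. For the bond at the methylene end, N8-C4 reaches half of its change at 50% of the stretch of the path in which the bonds change. For the bond at the cyano-bearing carbon, N9-C1 reaches half of its change at 63% of that stretch.

Finally the height of the climb. The path itself has a barrier of 18.8 kcal/mol in electronic energy above the complex of the two partners at B3LYP-D3(BJ)/def2-SVP in the gas phase. A single-point energy on the same geometries yields a barrier of 23.4 kcal/mol in electronic energy above the complex of the two partners at ωB97M-V/def2-TZVP//B3LYP-D3(BJ)/def2-SVP in the gas phase.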